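Which bonds have to be made here, and which have to be broken? Read them off the reaction as drawn: `C/[N+:2]([CH2-:10])=[CH:8]/[C:9](C)=[O:7].C[C:3]#[C:5]Br>>C[N:2]1[CH2:10][C:3](C)=[C:5](Br)[C@H:8]1[C:9](C)=[O:7]`. The step drawn here, read from left to right, is a 1,3-dipolar cycloaddition of an azomethine ylide to an alkyne. Two bonds form, C8-C5 and C10-C3, and none breaks. What are the two molecules? The ylide `[CH2-:10]/[N+:2](C)=[CH:8]\[C:9](C)=[O:7]` has a chain of three reacting atoms: C10, N2 and C8. C10 is a methylene end with a formal negative charge, N2 carries a methyl group and a formal positive charge, and C8 has one hydrogen and a double bond to N2. C8 also bears the carbonyl carbon C9, which holds O7 and a methyl group. The alkyne `C[C:3]#[C:5]Br` has a triple bond between C3 and C5, with a methyl group on C3 and a bromine on C5. And what is new in the product `C[C:9](=[O:7])[C@@H:8]1[C:5](Br)=[C:3](C)[CH2:10][N:2]1C`? A five-membered ring of N2, C10, C3, C5 and C8 closes, N2-C8 drops to a single bond, and C5-C3 drops to a double bond. C8 is now a stereocentre, and N2 has no formal charge. Counted from the separated molecules: electronic energies, gas phase, geometries from B3LYP-D3(BJ)/def2-SVP throughout. 13.1 kcal/mol at B3LYP/def2-SVP, 3.4 kcal/mol at B3LYP-D3(BJ)/def2-SVP: this step's barrier moves by -9.7 kcal/mol between the two. Its class, 49 steps computed alike, has a median of -7.8 kcal/mol for that change, with eight of ten from -9.4 kcal/mol to -6.9 kcal/mol: this step lies under the lower end of that span. To estimate the barrier at B3LYP-D3(BJ)/def2-SVP of a next step computed alike, take its barrier at B3LYP/def2-SVP, add the median of the class and keep 1.6 kcal/mol as allowance; eight of ten or more of the counted steps lay inside. With nothing added this step's barriers at B3LYP/def2-SVP and at B3LYP-D3(BJ)/def2-SVP lie 9.7 kcal/mol apart; once the median is added the distance is 1.9 kcal/mol (the sum: 5.3 kcal/mol): outside the allowance. The 49 steps counted include this step.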